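The bonds to be made in `[CH:7]#[N+:1][CH2-:9].COC(OC)[C:6]#[CH:5]>>COC(OC)[C:6]1=[CH:5][CH2:9][N:1]=[CH:7]1` are C7-C6 and C9-C5, and the drawing has none to be broken. The step drawn here, read from left to right, is a 1,3-dipolar cycloaddition of a nitrile ylide to an alkyne. The nitrile ylide `[CH:7]#[N+:1][CH2-:9]` is a chain of three heavy atoms: C7 carries one hydrogen and a triple bond to N1, N1 carries the formal positive charge, and C9 is a methylene end with the formal negative charge. The alkyne `[CH:5]#[C:6]C(OC)OC` is terminal: C5 carries the alkyne hydrogen, and C6 carries a carbon with two methoxy groups and one hydrogen. Each end of the ylide takes one alkyne carbon: C7 bonds to the substituted carbon C6, and C9 bonds to the terminal carbon C5. C6-C5 drops to a double bond, and the carbon-nitrogen triple bond of the ylide becomes a double bond. The new ring has five members and no formal charge. In it, C9 is a methylene joined to N1 and C5, C7 and C5 each bear one hydrogen, and C6 bears the dimethoxymethyl group. Barriers from the separated molecules, in electronic energy, in the gas phase, on geometries optimised at B3LYP-D3(BJ)/def2-SVP. +2.4 kcal/mol: by so much this step's barrier moves from B3LYP-D3(BJ)/def2-SVP, 4.3 kcal/mol, to ωB97M-V/def2-TZVP, 6.7 kcal/mol. That move has a median of +2.8 kcal/mol in its class (143 steps computed alike) and runs from +2.2 kcal/mol to +3.5 kcal/mol in eight of ten: this step lies inside that span. What carries over to a next step computed alike is the barrier at B3LYP-D3(BJ)/def2-SVP plus the class's median, with an allowance of 0.7 kcal/mol, as an estimate of the barrier at ωB97M-V/def2-TZVP: of the steps counted, eight of ten or more bear that out. Left as it stands, this step's 4.3 kcal/mol at B3LYP-D3(BJ)/def2-SVP lies 2.4 kcal/mol from its barrier at ωB97M-V/def2-TZVP; once the median is added the distance is 0.4 kcal/mol (the sum: 7.1 kcal/mol): within the allowance. The 143 steps counted do not include this step.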